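Let us put the structures on the board. The nitrone `C1CC1[N+:9](=[CH2:3])[O-:4]` carries a cyclopropyl group on N9, and its two open ends are the methylene carbon C3 and the oxygen O4. The alkyne comes in two versions, `C[C:1]#[C:5]c1c(F)c(F)c(F)c(F)c1F` and `C[C:1]#[C:5]c1ccc(Br)cc1`. In both, C1 bears a methyl group and C5 bears an aryl ring. Joining C3 to C5 and O4 to C1 closes a ring of five atoms, which we can write out in full as `C1CC1[N+:9](=[CH2:3])[O-:4].C[C:1]#[C:5]c1c(F)c(F)c(F)c(F)c1F>>C[C:1]1=[C:5](c2c(F)c(F)c(F)c(F)c2F)[CH2:3][N:9](C2CC2)[O:4]1`.

The one change we make is the group on C5: pentafluorophenyl in one member, 4-bromophenyl in the other. It stands directly on an atom that forms a new bond, and C1 is the neighbouring alkyne carbon.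

What should this change do? The forecaster reasoned that the nitrone would donate into the empty orbital of the alkyne. It expected the pentafluorophenyl group to lower that orbital much further than the 4-bromophenyl group, and that should lower the barrier. It thought the ortho fluorines might obstruct the approach of C3 to C5. It also expected a tighter complex of the two partners with the fluorinated ring, and a barrier counted from that complex would grow. The forecaster concluded that the electronic effect should outweigh these two, leaving the pentafluorophenyl member with the lower barrier by a reduced margin.

Unless something else is named, an energy here is an electronic energy at ωB97M-V/def2-TZVP on geometries from B3LYP-D3(BJ)/def2-SVP in the gas phase and a barrier is counted from the complex of the two partners. Take the direction of the effect: the blind forecast that the pentafluorophenyl member would have the lower barrier holds: the barrier in electronic energy above the complex of the two partners at ωB97M-V/def2-TZVP//B3LYP-D3(BJ)/def2-SVP in the gas phase for the 4-bromophenyl member, 20.9 kcal/mol, is higher than that for the pentafluorophenyl member, 18.4 kcal/mol. The blind forecast of 2.0 kcal/mol for the gap by which the pentafluorophenyl member would lie below the other, both barriers taken in electronic energy above the complex of the two partners at ωB97M-V/def2-TZVP//B3LYP-D3(BJ)/def2-SVP in the gas phase, came out 0.5 kcal/mol too small, which counts as a hit. Read from one member to the other, the barrier in electronic energy above the complex of the two partners at ωB97M-V/def2-TZVP//B3LYP-D3(BJ)/def2-SVP in the gas phase of the 4-bromophenyl member lies 2.5 kcal/mol above that of the pentafluorophenyl member.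

Now we look inside the two saddle points, and a word on the quantities comes in here: the bond orders are of Wiberg's kind, in the IAO basis and the charges are IAO charges, at B3LYP-D3(BJ)/def2-SVP. The group stands on C5. The bond to ask about next is the one that this carbon forms with C3, and here C3-C5 at the transition state of the pentafluorophenyl member, 2.22 Å, is longer than that bond at the transition state of the 4-bromophenyl member, 2.18 Å. At the other end of the forming ring we turn to the oxygen and to the charges, where the two members are about the same in the O4-C1 distance, the charge on C3, the charge on O4 and the charge on C5, all at the transition state. That leaves the methyl-bearing carbon: the charge on C1 at the transition state of the pentafluorophenyl member, 0.07 e, is more positive than that at the transition state of the 4-bromophenyl member, 0.04 e.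

How evenly do the two new bonds grow in each member? At the transition state of the pentafluorophenyl member, C3-C5 and O4-C1 are about equally far along, and at the transition state of the 4-bromophenyl member, C3-C5 and O4-C1 are about equally far along. Placed along the path, the transition state is early in both members. That brings us to the product side, where the reaction energy in electronic energy between the minima at the two ends of the path at ωB97M-V/def2-TZVP//B3LYP-D3(BJ)/def2-SVP in the gas phase for the 4-bromophenyl member, -41.1 kcal/mol, is higher than that for the pentafluorophenyl member, -42.9 kcal/mol.

One more look at the barriers. The pentafluorophenyl member shows a barrier of 16.1 kcal/mol in electronic energy above the complex of the two partners at B3LYP-D3(BJ)/def2-SVP in the gas phase for the pentafluorophenyl member. The 4-bromophenyl member shows a barrier of 19.1 kcal/mol in electronic energy above the complex of the two partners at B3LYP-D3(BJ)/def2-SVP in the gas phase for the 4-bromophenyl member.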